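The forecaster thought, on seeing `C[C:7](C)=[C:2](C)N=[C:4](N)[NH2:8]` turn into `C[C:7](C)([NH2:8])[C:2]1(C)N=[C:4]1N`, that an open chain would have to close to a small ring while an amino group moves. In the drawn structures C4 carries two amino groups and a double bond to the nitrogen that links it to C2. C2 is joined by a double bond to C7, which bears two methyl groups.

What has to change can be read from the labelled reaction, `C[C:2](N=[C:4](N)[NH2:8])=[C:7](C)C>>C[C:2]1([C:7](C)(C)[NH2:8])N=[C:4]1N`. C4-C2 forms, and with the linking nitrogen this gives a ring of three atoms in the product. C7-N8 forms, and C4-N8 breaks. The amino group N8 thus leaves one carbon and arrives at another. C2-C7 drops to a single bond.

How costly would this be? The forecaster reasoned that the product should lie well above the reactant in energy. It reasoned that N8 would be partly bonded to C4 and to C7 in a cramped four-centre array with poor overlap. The forecaster judged that the second amino group on C4 could only partly make up for the electron deficiency left as N8 departs. The forecaster concluded that no easy channel would be open and that the barrier should be very high.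

What would the saddle point look like? The forecaster pictured a transition state that should lie late. It expected C4-N8 to be largely broken there, and it expected C7-N8 to be substantially formed.

Now to the geometry that was located. The reacting atoms C2, C4, N8 and C7 form a ring of four atoms at the saddle point, which has a single imaginary frequency of 553i cm-1. In that vibration, of the stretching of the three forming and breaking bonds in the imaginary mode, C7-N8 makes up 77%.

How long is the new bond from the migrating nitrogen? The optimised structure has C7-N8 at 2.05 Å at the transition state, against C7-N8 at 1.47 Å at the product end of the path. On this distance, the blind forecast of 2.10 Å for C7-N8 at the transition state is 0.05 Å longer than the calculated value and counts as a hit.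

How long is the bond that N8 gives up? It starts as C4-N8 at 1.39 Å at the reactant end of the path and is found as C4-N8 at 1.56 Å at the transition state. The forecast of 2.05 Å for C4-N8 is 0.49 Å longer than the calculated value.

How far have the bonds come? A word on the measures: charges are IAO charges and bond orders are Wiberg bond orders in the IAO basis, at B3LYP-D3(BJ)/def2-SVP. For the ring bond, C4-C2 has made 76% of its change in bond order at the transition state. For the two bonds of the amino nitrogen, C7-N8 has made 41% of its change in bond order, and C4-N8 has made 30% of its change in bond order. As for the sequence, along the path C4-C2 changes before C7-N8, and along the path C4-N8 lags behind C4-C2. Over all of them, on average the three forming and breaking bonds stand at 49% of their change in bond order at the transition state. Regarding the place of the saddle point on the path, the blind forecast that the transition state would be late does not hold: the saddle point is central.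

Where does charge move? The calculation finds -0.05 e on C7 at the reactant end of the path and 0.21 e on C7 at the transition state. The migrating nitrogen carries -0.52 e on N8 at the reactant end of the path and -0.47 e on N8 at the transition state.

How high is the climb? The convention comes once: barriers are counted from the minimum at the reactant end of the path; unless something else is named they are given in electronic energy, in the gas phase, at ωB97M-V/def2-TZVP//B3LYP-D3(BJ)/def2-SVP. The two ends of the path are separated by a reaction energy in electronic energy between the minima at the two ends of the path at ωB97M-V/def2-TZVP//B3LYP-D3(BJ)/def2-SVP in the gas phase that comes to 26.8 kcal/mol. The saddle point stands at a barrier of 94.4 kcal/mol in electronic energy above the minimum at the reactant end of the path at ωB97M-V/def2-TZVP//B3LYP-D3(BJ)/def2-SVP in the gas phase. For this energy, the blind forecast of 60.0 kcal/mol for the barrier in electronic energy above the minimum at the reactant end of the path at ωB97M-V/def2-TZVP//B3LYP-D3(BJ)/def2-SVP in the gas phase lies 34.4 kcal/mol under the calculated value.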